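In `C[Se@@:3](=[O:1])[CH2:7][CH:8](C#N)C#N>>C[Se:3][OH:1].N#C[C:8](C#N)=[CH2:7]`, H8-O1 forms, and H8-C8 and C7-Se3 break. The selenium atom Se3 carries a methyl group, the oxygen O1 and the methylene carbon C7. The neighbouring carbon C8 carries two cyano groups and H8. On the right of the arrow, the former H8 sits on O1, Se3 keeps its methyl group and O1, Se3-O1 drops to a single bond, and C8-C7 rises to a double bond.

As drawn, from left to right, this step is a selenoxide syn elimination.

The saddle point and the minima on both sides were optimised at B3LYP-D3(BJ)/def2-SVP in the gas phase. Every other level in this text is a single point on those structures. How high is the barrier at the level of the optimisation? What do the other levels give for this saddle point, and what do they give for the two sides of the step?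

To read the numbers that come, unless the sentence names something else, read every energy as electronic energy at B3LYP-D3(BJ)/def2-SVP in the gas phase and every barrier as measured from the reactant at its lowest located minimum. For the reactant to reach the saddle point, the calculation has a barrier of 6.5 kcal/mol at B3LYP-D3(BJ)/def2-SVP in the gas phase, in electronic energy, above the reactant at its lowest located minimum.

And the single points? Keeping the basis set of the optimisation, the first of them comes to a barrier of 6.6 kcal/mol at B3LYP/def2-SVP//B3LYP-D3(BJ)/def2-SVP in the gas phase, in electronic energy, above the reactant at its lowest located minimum. The next, on that basis set too, yields a barrier of 8.3 kcal/mol at ωB97X-D/def2-SVP//B3LYP-D3(BJ)/def2-SVP in the gas phase, in electronic energy, above the reactant at its lowest located minimum. Turning to the other basis set, the calculation has a barrier of 8.8 kcal/mol at B3LYP-D3(BJ)/def2-TZVP//B3LYP-D3(BJ)/def2-SVP in the gas phase, in electronic energy, above the reactant at its lowest located minimum. Another single point on that basis set comes to a barrier of 7.5 kcal/mol at PBE0-D3(BJ)/def2-TZVP//B3LYP-D3(BJ)/def2-SVP in the gas phase, in electronic energy, above the reactant at its lowest located minimum. The barriers end with a barrier of 9.4 kcal/mol at M06-2X/def2-TZVP//B3LYP-D3(BJ)/def2-SVP in the gas phase, in electronic energy, above the reactant at its lowest located minimum.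

What of the balance between the two sides of the step, `C[Se@@](=O)CC(C#N)C#N` on the one and `C[Se]O` with `C=C(C#N)C#N` on the other? At the start of the list stands a -0.9 kcal/mol reaction energy at B3LYP-D3(BJ)/def2-SVP in the gas phase, in electronic energy, between the separate, relaxed molecules of the two sides. Read in the order just used, the next values are a -7.8 kcal/mol reaction energy at B3LYP/def2-SVP//B3LYP-D3(BJ)/def2-SVP in the gas phase, in electronic energy, between the separate, relaxed molecules of the two sides and a -0.2 kcal/mol reaction energy at ωB97X-D/def2-SVP//B3LYP-D3(BJ)/def2-SVP in the gas phase, in electronic energy, between the separate, relaxed molecules of the two sides. On the other basis set the calculation has a -0.5 kcal/mol reaction energy at B3LYP-D3(BJ)/def2-TZVP//B3LYP-D3(BJ)/def2-SVP in the gas phase, in electronic energy, between the separate, relaxed molecules of the two sides. The remaining two values are a 4.9 kcal/mol reaction energy at PBE0-D3(BJ)/def2-TZVP//B3LYP-D3(BJ)/def2-SVP in the gas phase, in electronic energy, between the separate, relaxed molecules of the two sides and a -1.1 kcal/mol reaction energy at M06-2X/def2-TZVP//B3LYP-D3(BJ)/def2-SVP in the gas phase, in electronic energy, between the separate, relaxed molecules of the two sides.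

How far does each barrier stand from the value at the level of the optimisation? The dispersion term comes first, and at B3LYP-D3(BJ)/def2-SVP, in electronic energy, the D3(BJ) dispersion term moves the barrier, counted from the reactant at its lowest located minimum, by 0.1 kcal/mol: the two values count as about the same. For the next level in the order, from B3LYP-D3(BJ)/def2-SVP to ωB97X-D/def2-SVP//B3LYP-D3(BJ)/def2-SVP the barrier, counted from the reactant at its lowest located minimum, rises by 1.8 kcal/mol; both barriers are in electronic energy in the gas phase. On the other basis set, from B3LYP-D3(BJ)/def2-SVP to B3LYP-D3(BJ)/def2-TZVP//B3LYP-D3(BJ)/def2-SVP the barrier, counted from the reactant at its lowest located minimum, rises by 2.3 kcal/mol; both barriers are in electronic energy in the gas phase. With the next single point, from B3LYP-D3(BJ)/def2-SVP to PBE0-D3(BJ)/def2-TZVP//B3LYP-D3(BJ)/def2-SVP the barrier, counted from the reactant at its lowest located minimum, moves by 1.0 kcal/mol: the two values count as about the same; both barriers are in electronic energy in the gas phase. Finally, from B3LYP-D3(BJ)/def2-SVP to M06-2X/def2-TZVP//B3LYP-D3(BJ)/def2-SVP the barrier, counted from the reactant at its lowest located minimum, rises by 2.9 kcal/mol; both barriers are in electronic energy in the gas phase.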